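`COC(OC)[C:8]#[C:3][CH2:1][N+:4](C)(C)[O-:5]>>COC(OC)[C:8](=[C:3]=[CH2:1])[O:5][N:4](C)C`

`C[N+:4](C)([O-:5])[CH2:1][C:3]#[C:8]C1CCCC1>>C[N:4](C)[O:5][C:8](C1CCCC1)=[C:3]=[CH2:1]`

Read from left to right, both reactions drawn here are of one class: each is a [2,3] shift of propargylamine N-oxides to O-allenyl hydroxylamines.

One thing changes between the two structures: the group on C8, dimethoxymethyl in the dimethoxymethyl member and cyclopentyl in the cyclopentyl member. The dimethoxymethyl group is a single carbon bearing one hydrogen and two methoxy groups. The cyclopentyl group is a saturated ring of five carbons, attached through one ring carbon. The rest of the drawing is shared. Each reactant has a chain of three carbons, C1, C3 and C8, with a triple bond between C3 and C8. C1 is a methylene carbon and carries N4. N4 holds two methyl groups and O5, with a positive formal charge on N4 and a negative one on O5. In both members C8-O5 forms and C1-N4 breaks, while O5 stays bonded to N4. C3-C1 is single in the reactant and double in the product; C8-C3 goes from triple to double. The varied group sits directly on C8, an atom that gains a bond, here to O5. Each product is an allene with a methylene end at C1. Its C8 carries the varied group and O5, and O5 is bonded to a neutral N4 that keeps its two methyl groups.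

One set of geometries, from the gas phase, serves both media; every barrier below is an electronic energy at B3LYP-D3(BJ)/def2-SVP; the zero of both barriers is the reactant at its lowest located minimum; two barriers that lie 1.0 kcal/mol or less apart count as too close to call. In the gas phase the calculation gives 12.2 kcal/mol for the dimethoxymethyl member and 13.1 kcal/mol for the cyclopentyl member, a gap of 0.9 kcal/mol: too close to call. In a conductor-like polarizable continuum model of toluene, the dimethoxymethyl member has a barrier of 14.4 kcal/mol and the cyclopentyl member one of 15.8 kcal/mol; between the two lies a gap of 1.4 kcal/mol, the dimethoxymethyl member being the lower. The barriers move by +2.2 kcal/mol for the dimethoxymethyl member and by +2.7 kcal/mol for the cyclopentyl member between the gas phase and the conductor-like model of toluene: the gap (the cyclopentyl member's barrier less the dimethoxymethyl member's) goes from +0.9 kcal/mol to +1.4 kcal/mol and so moves by 0.5 kcal/mol. Among 46 counted pairs that 36 reactions of the class form, 1.6 kcal/mol is the median size of a barrier's move and 0.2 kcal/mol that of a gap's; eight of ten gaps move by 0.4 kcal/mol or less; of the 18 pairs with a called gap in the gas phase the order is the same in the conductor-like model of toluene for 15, the other way round for none and too close to call for 3; this pair is among those counted. With a further pair of the class in view, the gap in the gas phase carries over to the conductor-like model of toluene as it is, within 0.4 kcal/mol in eight cases of ten; the barriers themselves move at least twice as far: 1.6 kcal/mol in the median against 0.2 kcal/mol; these numbers leave aside how near the continuum model comes to the truth. This pair's gap moves by 0.5 kcal/mol, beyond the allowance of 0.4 kcal/mol; the order of the two is too close to call in the gas phase and called in the conductor-like model of toluene, with the dimethoxymethyl member the lower.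

How often such an estimate holds was counted on some computed cases of the class; for further cases it may hold less often.

Outside that comparison, on the same geometries, the more reliable ωB97M-V/def2-TZVP gives gas-phase barriers of 21.7 kcal/mol for the dimethoxymethyl member and 22.5 kcal/mol for the cyclopentyl member.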